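Groups on the reacting atoms, read off the drawing: a hydroxyl group and an amino group on one carbon, two amino groups on the other, in `C[C@@:1](N)(C[N:4]=[C:5](N)N)[OH:9]>>C[C@@:1]1(N)C[N:4]1[C:5](N)(N)[OH:9]`. A carbon-nitrogen bond forms, a carbon-oxygen bond forms, a carbon-oxygen bond breaks and a carbon-nitrogen double bond becomes a single bond: this pattern the step shares with the other members of its class, steps that start from one molecule, all from a public data set, all recomputed alike. For the class it counts which bonds change and which of them share an atom, nothing else in the molecule; no member has more than 9 non-hydrogen atoms.

C1 carries four groups as drawn: a methyl group, an amino group, the hydroxyl group through O9, and a methylene carbon. That methylene carbon links C1 to N4, a nitrogen with no hydrogen on it, double-bonded to C5. C5 also holds the two amino groups, so it is bonded to three nitrogens. The reactant is an open chain with no ring, and C1 is a stereocentre. Along the chain, C1 and C5 are separated by the methylene carbon and N4.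

The C1-O9 bond breaks and C5-O9 forms, which puts the hydroxyl group on C5. C1-N4 forms, and C5-N4 drops to a single bond. At the saddle point the reacting atoms form a ring of four atoms: C1, N4, C5 and O9. New in the product is a three-membered ring of C1, the methylene carbon and N4. C1 now bears N4 in place of the hydroxyl group, and C5 bears the hydroxyl group, the two amino groups and N4.

On geometries from B3LYP-D3(BJ)/def2-SVP throughout: electronic energies in the gas phase, with barriers from the minimum at the reactant end of the path. -1.1 kcal/mol: by so much this step's barrier moves from B3LYP-D3(BJ)/def2-SVP, 63.4 kcal/mol, to ωB97M-V/def2-TZVP, 62.3 kcal/mol. In its class, 74 steps computed alike, the same change comes to +0.9 kcal/mol in the median and to between -3.3 kcal/mol and +3.1 kcal/mol in eight of ten: this step lies inside that span. The class's median move, +0.9 kcal/mol, is smaller than the allowance, so it is the allowance that counts; the barrier at ωB97M-V/def2-TZVP of a next step computed alike is estimated by its barrier at B3LYP-D3(BJ)/def2-SVP with the class's median added, give or take 4.2 kcal/mol: of the steps counted, eight of ten or more bear that out. Taken as it is, this step's barrier at B3LYP-D3(BJ)/def2-SVP misses the one at ωB97M-V/def2-TZVP by 1.1 kcal/mol; once the median is added the distance is 2.0 kcal/mol (the sum: 64.3 kcal/mol): within the allowance; on this step the median added makes the miss larger, not smaller. This step belongs to the 74 steps counted.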